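Notes to self on the ring closure `C/[C:3](O)=[N:2]/[C:8](C)=[CH:6]\C>>C[C:3]1(O)[N:2]=[C:8](C)[CH:6]1C`. Start with what sits where in `C/[C:3](O)=[N:2]/[C:8](C)=[CH:6]\C`. C3 carries a methyl group and a hydroxyl group and is drawn double-bonded to N2. N2 is singly bonded to C8, which carries a methyl group and is drawn double-bonded to C6. C6 has one hydrogen and one methyl group. The reacting chain therefore runs C3, N2, C8, C6, with C3 and C6 as its two ends, and every carbon in it bears a methyl group.

Now the product, `C[C:3]1(O)[N:2]=[C:8](C)[CH:6]1C`. C3 and C6 are joined, so a ring of four atoms is drawn there. Reading the bonds one at a time: C3-C6 forms. C8-C6 drops to a single bond. C8-N2 rises to a double bond. C3-N2 drops to a single bond. One new bond, none broken outright, and the two double bonds of the chain are replaced by one in the middle position. C3 keeps its methyl and hydroxyl groups, C6 keeps its hydrogen and methyl group.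

At the saddle point the reacting atoms form a ring of four atoms. The saddle point and the minima on both sides of it were optimised at B3LYP-D3(BJ)/def2-SVP in the gas phase; the other levels are single points on those geometries.

Questions I want answered for later. How high is the barrier for this closure? How far does that number differ when the level is changed? What does the dispersion term alone do to it? What does the step cost or give back overall?

Convention for these notes: what follows is electronic energy at B3LYP-D3(BJ)/def2-SVP in the gas phase wherever nothing else is named, with each barrier counted from the minimum at the reactant end of the path.

Shifts come ahead of the absolute values, starting with the dispersion term: at B3LYP-D3(BJ)/def2-SVP, in electronic energy, the D3(BJ) dispersion term moves the barrier, counted from the minimum at the reactant end of the path, by 0.7 kcal/mol, which counts as about the same. Next level, with a different basis set as well: set against B3LYP-D3(BJ)/def2-SVP, M06-2X/def2-TZVP//B3LYP-D3(BJ)/def2-SVP raises the barrier, counted from the minimum at the reactant end of the path, by 2.2 kcal/mol, both in electronic energy in the gas phase. Then the remaining level: set against B3LYP-D3(BJ)/def2-SVP, ωB97M-V/def2-TZVP//B3LYP-D3(BJ)/def2-SVP moves the barrier, counted from the minimum at the reactant end of the path, by 0.2 kcal/mol, which counts as about the same, both in electronic energy in the gas phase.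

The barriers themselves, same order of levels. For the closure of this chain, on the geometries optimised at B3LYP-D3(BJ)/def2-SVP, the saddle point's and those of the minima on both sides, the barrier in electronic energy above the minimum at the reactant end of the path in the gas phase comes to 53.8 kcal/mol at B3LYP-D3(BJ)/def2-SVP, 54.6 kcal/mol at B3LYP/def2-SVP, 56.1 kcal/mol at M06-2X/def2-TZVP and 54.0 kcal/mol at ωB97M-V/def2-TZVP.

Reaction energies get their own paragraph, again in that order. At the geometry's own level the calculation gives a reaction energy in electronic energy between the minima at the two ends of the path at B3LYP-D3(BJ)/def2-SVP in the gas phase that comes to 14.0 kcal/mol. With the dispersion term left off there is a reaction energy in electronic energy between the minima at the two ends of the path at B3LYP/def2-SVP//B3LYP-D3(BJ)/def2-SVP in the gas phase that comes to 14.4 kcal/mol. The next single points yield a reaction energy in electronic energy between the minima at the two ends of the path at M06-2X/def2-TZVP//B3LYP-D3(BJ)/def2-SVP in the gas phase that comes to 11.7 kcal/mol. The remaining entry for this step is a reaction energy in electronic energy between the minima at the two ends of the path at ωB97M-V/def2-TZVP//B3LYP-D3(BJ)/def2-SVP in the gas phase that comes to 9.1 kcal/mol.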